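`N#C[C@H:4]1[C@H]2CC[N:8]21`

Student: If the hydrogen on C4 hops over to the neighbouring nitrogen N8, what does the path look like and how high is the climb?

Tutor: Start with what the drawing tells you. The reactant is `N#C[C@H:4]1[C@H]2CC[N:8]21`. C4 carries a cyano group and the hydrogen H4, and it sits in a three-membered ring with N8 and a second ring carbon. N8 is also part of a four-membered ring that shares the bond between N8 and that second carbon. C4 and N8 are directly bonded. In the product `N#C[C-:4]1[C@H]2CC[NH+:8]21` the hydrogen stands on N8, which now bears a formal positive charge, and C4 bears a formal negative charge. Two bonds change: C4-H4 breaks and N8-H4 forms. H4, C4 and N8 are the reacting atoms, so the transition state holds a ring of three atoms.

What would one expect from the structures alone? A forecaster reasoned that a hydrogen passing between two directly bonded atoms should have both partial bonds bent away from their usual directions, which it thought would be costly. It expected the charge-separated product to have no surroundings to steady it, with the cyano group expected to spread the negative charge only in part. From these points the forecaster concluded that the barrier would be high. The forecaster argued that such a product should push the transition state toward the product side, so it guessed a late one. It expected the breaking of the bond to carbon to go ahead of the making of the bond to nitrogen. The forecaster thought that a single hydrogen transfer is one event, so the path should run in one stage.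

Now walk the path. Two conventions are needed on the way: by bond order is meant the Wiberg bond order in the IAO basis, and unless something else is named, an energy here is an electronic energy at B3LYP-D3(BJ)/def2-SVP in the gas phase, and a barrier is counted from the minimum at the reactant end of the path.

Look at where H4 stands between its two partners near the start of the stretch. The calculation gives this much: 10% into the stretch of the path in which the bonds change, the electronic energy at B3LYP-D3(BJ)/def2-SVP in the gas phase stands at 37.2 kcal/mol above the minimum at the reactant end of the path; N8-H4 is 1.62 Å long (bond order 0.08), C4-H4 is 1.12 Å long (0.82).

Next, keep your eye on the same two distances at the other end of the stretch. There, 100% into that stretch the energy stands at 48.7 kcal/mol; N8-H4 is 1.02 Å long (bond order 0.83), C4-H4 is 1.86 Å long (0.04).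

Where between these two points is the top? According to the calculation, the transition state comes at 54% of the stretch of the path in which the bonds change. On the position: the blind forecast that the transition state would be late does not hold: judged by how far the bond changes have come, the transition state is central.

How high is that top? The calculation finds a barrier of 57.7 kcal/mol in electronic energy above the minimum at the reactant end of the path at B3LYP-D3(BJ)/def2-SVP in the gas phase. On the same geometries, a second level yields a barrier of 59.3 kcal/mol in electronic energy above the minimum at the reactant end of the path at ωB97M-V/def2-TZVP//B3LYP-D3(BJ)/def2-SVP in the gas phase. As for the height, the blind forecast of 56.0 kcal/mol for the barrier in electronic energy above the minimum at the reactant end of the path at B3LYP-D3(BJ)/def2-SVP in the gas phase came out 1.7 kcal/mol too low, which counts as a hit.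

Do the two bonds change one by one? The calculation places the midpoints of both: C4-H4 is half changed at 47% of the stretch of the path in which the bonds change, and N8-H4 is half changed at 49% of that stretch. On the sequence: the blind forecast that C4-H4 would change before N8-H4 along the path stays open: the calculation does not settle it.

That leaves the number of stages. On the shape of the path: the forecast that the path would run in one stage holds: the path runs in one stage.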